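Let us look at what is on the board. The step as drawn is `O=C1CC[N+:7](=[CH2:9])[N-:2]1.CC(C)([N+](=O)[O-])[CH:6]=[O:5]>>CC(C)([N+](=O)[O-])[C@@H:6]1[N:2]2C(=O)CC[N:7]2[CH2:9][O:5]1`. In the first molecule, N2 carries the formal negative charge and sits next to the ring carbonyl group, while N7 carries the formal positive charge and is double-bonded to C9, a methylene carbon outside the ring. N2 and N7 are bonded to each other, and two ring methylene groups link N7 to the carbonyl carbon. In the other molecule, C6 is the aldehyde carbon: it holds one hydrogen, is double-bonded to O5, and is attached to a quaternary carbon that bears two methyl groups and a nitro group.

The step drawn here, read from left to right, is a 1,3-dipolar cycloaddition of an azomethine imine to a carbonyl group.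

Now we read off the changes. Two bonds form, C9-O5 and N2-C6, and they close a new ring through N2, N7, C9, O5 and C6. C9-N7 drops to a single bond, and O5-C6 drops to a single bond. As drawn, the formal charges on N2 and N7 are gone on the right-hand side, and C6 ends with four different neighbours: a hydrogen, O5, N2 and the quaternary carbon. The nitro group, the methyl groups and the ring carbonyl group are drawn alike on both sides.

Before we walk along the path, we fix our terms: unless something else is named, barriers are counted from the complex of the two partners and given in electronic energy, in the gas phase, at B3LYP-D3(BJ)/def2-SVP. When we speak of how far a bond has changed, the bond orders are of Wiberg's kind, in the IAO basis.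

Where do C9, O5, N2 and C6 stand on the way up? The point at 49% of the stretch of the path in which the bonds change has an electronic energy at B3LYP-D3(BJ)/def2-SVP in the gas phase of 9.8 kcal/mol above the complex of the two partners, with 2.23 Å for C9-O5 (bond order 0.20), 1.88 Å for N2-C6 (0.46).

Where does the transition state lie? The transition state lies at 59% of the stretch of the path in which the bonds change. The optimised saddle point has the exo shape.

How high does it stand? The calculation gives a 10.7 kcal/mol barrier in electronic energy above the complex of the two partners at B3LYP-D3(BJ)/def2-SVP in the gas phase. Beside it stands a 10.3 kcal/mol barrier in electronic energy above the complex of the two partners at ωB97M-V/def2-TZVP//B3LYP-D3(BJ)/def2-SVP in the gas phase.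

Is this transition state early, central or late? At the transition state the two forming bonds stand, on average, at 44% of their change in bond order; under 40% counts as early and over 60% as late, so it is central; the per cent of the stretch measures something else, the place on the way. The path has a single stage.

We go on across the barrier. Where do C9, O5, N2 and C6 stand now? The point at 97% of the stretch of the path in which the bonds change has an electronic energy at B3LYP-D3(BJ)/def2-SVP in the gas phase of 7.6 kcal/mol below the complex of the two partners, with 1.53 Å for C9-O5 (bond order 0.85), 1.52 Å for N2-C6 (0.91). From the point at 97% of that stretch the energy has 5.2 kcal/mol yet to fall to the minimum at the product end of the path. The step has a reaction energy that comes to -12.8 kcal/mol in electronic energy between the minima at the two ends of the path at B3LYP-D3(BJ)/def2-SVP in the gas phase.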